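The forecaster saw two drawn structures, the bonds that change between them, and the method to be applied; it saw no energy, no length and no charge from the calculation. The reactant `C=C(C)N[C:5]1(C)[O:9][O:2]1` holds a three-membered ring made of C5, O9 and O2, and C5 also bears a methyl group and the nitrogen of an amino group that carries an isopropenyl substituent. In the product `C=C(C)N/[C:5](C)=[O+:9]\[O-:2]` the ring is open. C5-O2 breaks, C5-O9 rises to a double bond, and the link between O9 and O2 is drawn in both structures. The product is drawn with a formal positive charge on O9 and a formal negative charge on O2.

From these drawings the forecaster reasoned that the opening should cost energy overall, since the ring has two ordinary single bonds from carbon to oxygen where the open form was thought to be delocalised and to end in a weakly held oxygen. The forecaster argued that the nitrogen lone pair next to C5 could push electron density through C5 toward O2, and that this help should count for more in the open form than in the ring. It reasoned that the barrier would therefore lie below that of a ring with two alkyl groups, while it still expected the product to lie above the reactant. The forecaster inferred that the transition state should look like the open form, with C5-O2 expected to be stretched past an ordinary single bond.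

The geometry can be taken up before any energy. The optimised ring has C5-O2 measuring 1.40 Å at the reactant end of the path, and the saddle point has C5-O2 measuring 2.14 Å at the transition state. On this distance, the forecast of 2.00 Å for C5-O2 was 0.14 Å too short, which counts as a hit.

How much bonding remains across that gap needs a convention: charges are IAO charges and bond orders are Wiberg bond orders in the IAO basis, at B3LYP-D3(BJ)/def2-SVP. At the saddle point the analysis yields a bond order of 0.15 for C5-O2 at the transition state and a bond order of 1.26 for C5-O9. Expressed as progress, C5-O2 has made 103% of its change in bond order. The charge on the departing oxygen goes from -0.26 e on O2 at the reactant end of the path to -0.52 e on O2 at the transition state. Its former partner carries 0.50 e on C5 at the reactant end of the path and 0.47 e on C5 at the transition state. As for the course of the opening, along the path the bonds change in one stage. The blind forecast that the transition state would be late holds: the transition state is late.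

The energies remain, and their convention comes with them: barriers are counted from the minimum at the reactant end of the path; unless something else is named they are given in electronic energy, in the gas phase, at ωB97M-V/def2-TZVP//B3LYP-D3(BJ)/def2-SVP. Across the whole step the calculation finds a reaction energy in electronic energy between the minima at the two ends of the path at ωB97M-V/def2-TZVP//B3LYP-D3(BJ)/def2-SVP in the gas phase that comes to 19.7 kcal/mol. Reaching the saddle point takes a 30.1 kcal/mol barrier in electronic energy above the minimum at the reactant end of the path at ωB97M-V/def2-TZVP//B3LYP-D3(BJ)/def2-SVP in the gas phase. For this height, the blind forecast of 28.0 kcal/mol for the barrier in electronic energy above the minimum at the reactant end of the path at ωB97M-V/def2-TZVP//B3LYP-D3(BJ)/def2-SVP in the gas phase was 2.1 kcal/mol too low.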